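`C[C@@H:1]1[CH:7]=[CH:4][O:6]1`

A methyl group sits on C1, and it is the one substituent on the ring in `C[C@@H:1]1[CH:7]=[CH:4][O:6]1>>C/[CH:1]=[CH:7]/[CH:4]=[O:6]`. C1 also carries a hydrogen. It is bonded to O6 on one side and to C7 on the other. C7 and C4 each carry a hydrogen, and C4 links back to O6. The ring in the reactant has four atoms. The step drawn here, read from left to right, is a four-electron ring opening of a 2H-oxete.

I list the changes now and commit to them. O6-C1 breaks. O6-C4 rises to a double bond. C7-C1 rises to a double bond. C4-C7 drops to a single bond. That makes one bond to break and three bonds that change order.

The methyl-bearing carbon stands at one end of the breaking bond, and O6 stands at the other. What happens at each end? I take the breaking bond next. How long is it at the transition state? How far has it come? Where do the other three bonds stand? The optimised structures have O6-C1 at 1.48 Å at the reactant end of the path and O6-C1 at 1.97 Å at the transition state.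

Now I need a measure of progress: the charges are IAO charges and the bond orders are of Wiberg's kind, in the IAO basis, at B3LYP-D3(BJ)/def2-SVP. The breaking bond carries a bond order of 0.52 for O6-C1 at the transition state. O6-C1 has made 46% of its change in bond order. The other three bonds carry a bond order of 1.37 for O6-C4, a bond order of 1.23 for C7-C1 and a bond order of 1.53 for C4-C7. This is a central transition state. Along the way, I note the shape of the path: along the path the bonds change in one stage.

Does charge build up at the two ends of the breaking bond? I put each atom's two values side by side. O6 has a charge of -0.38 e on O6 at the reactant end of the path and a charge of -0.44 e on O6 at the transition state. C1 has a charge of 0.13 e on C1 at the reactant end of the path and a charge of 0.11 e on C1 at the transition state.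

That settles the structures, and I turn to energies: energies are given in electronic energy at ωB97M-V/def2-TZVP//B3LYP-D3(BJ)/def2-SVP in the gas phase, unless something else is named, and a barrier is counted from the minimum at the reactant end of the path. How high is the climb? The calculation gives a barrier in electronic energy above the minimum at the reactant end of the path at ωB97M-V/def2-TZVP//B3LYP-D3(BJ)/def2-SVP in the gas phase that comes to 25.7 kcal/mol. Where does the step end? The path closes with a reaction energy in electronic energy between the minima at the two ends of the path at ωB97M-V/def2-TZVP//B3LYP-D3(BJ)/def2-SVP in the gas phase that comes to -24.1 kcal/mol.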